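What does this five-membered lactam turn into, and what can be said about its barrier?

Let us begin with the groups that sit on the reacting atoms in the reaction as drawn: `O[C:3]1=[C:2](O)C[NH:6][C:4]1=[O:9]>>O[C:3](=[C:4]=[O:9])[C:2]1(O)C[NH:6]1`. The steps of its class are taken from two public data sets and computed anew: those in which the same pattern of bonds between the same elements forms, breaks and changes in order.

The reactant is a five-membered ring made of C2, C3, C4, N6 and one methylene carbon. C4 is the carbonyl carbon of the lactam: it has a double bond to O9, a single bond to N6 and a single bond to C3. N6 carries one hydrogen, and its remaining neighbour is the methylene carbon. That methylene carbon links N6 to C2. C2 and C3 share the one carbon-carbon double bond of the ring, and each carries a hydroxyl group, so an enediol stands right beside the carbonyl group. The neighbours of C2 are C3, its hydroxyl oxygen and the methylene carbon. The neighbours of C3 are C2, its hydroxyl oxygen and C4.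

Now read across the arrow. N6 and C2 have no bond in the reactant, yet both are joined to the methylene carbon, so a bond between them closes a three-membered ring. N6-C2 forms. N6-C4 breaks, and this opens the lactam and the five-membered ring. C3-C2 drops to a single bond, and C4-C3 rises to a double bond. C4-O9 is drawn as a double bond on both sides. At the saddle point, four of the five labelled atoms form a ring, and C4-O9, a bond that changes only in its computed order, lies outside it. The product has two new parts: an aziridine ring, in which C2 bears its hydroxyl group and the side chain, and a ketene unit, in which C4 has double bonds to C3 and O9 and C3 bears its hydroxyl group.

Gas phase, electronic energies, barriers from the minimum at the reactant end of the path; the geometries come from B3LYP-D3(BJ)/def2-SVP. This step's barrier is 82.2 kcal/mol at B3LYP/def2-SVP and 82.4 kcal/mol at B3LYP-D3(BJ)/def2-SVP: it moves by +0.2 kcal/mol. Among the 181 steps of its class computed alike the median move is -0.4 kcal/mol; between -1.1 kcal/mol and +0.1 kcal/mol lie eight of ten: this step lies over the upper end of that span. The class's median move, -0.4 kcal/mol, is small: what counts on a next step of this class computed alike is the allowance: the barrier at B3LYP/def2-SVP with the median added came within 0.7 kcal/mol of the barrier at B3LYP-D3(BJ)/def2-SVP in eight of ten or more of these steps. On this step itself 82.2 kcal/mol with the median added gives 81.8 kcal/mol, 0.6 kcal/mol from the 82.4 kcal/mol at B3LYP-D3(BJ)/def2-SVP: within that allowance; that allowance is the span's longer side: a step can lie beyond the nearer end of the span and within the allowance; without the median added the miss is 0.2 kcal/mol; this step is one of the 181 steps counted.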